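Let's begin with the groups around the reacting atoms, and you can read them all off the reaction as drawn: `CCO[C:3]1=[C:6](C(=O)OC)[C:8](=[O:4])[C:1](=[O:9])[N:10]1C>>CCO/[C:3]([C:6](C(=O)OC)=[C:8]=[O:4])=[N:10]\C.[C-:1]#[O+:9]`. As drawn, from left to right, this step is a loss of carbon monoxide from a pyrrole-2,3-dione to an imidoylketene.

The reactant, `CCO[C:3]1=[C:6](C(=O)OC)[C:8](=[O:4])[C:1](=[O:9])[N:10]1C`, is a five-membered ring of four carbons and one nitrogen. What sits on each ring atom? N10 bears a methyl group, and its neighbour C3 bears an ethoxy group. C3 is drawn with a double bond to C6, and C6 carries a methyl ester group. Next around the ring come two carbonyl carbons bonded to each other: C8, with its oxygen O4, and C1, with its oxygen O9. C1 is also bonded to N10, so C1 is an amide carbonyl carbon and C8 is a ketone carbon.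

Which bonds have to change? Two bonds break, N10-C1 and C1-C8, and you will notice that both of them end at C1. C1 therefore leaves the ring with O9 and nothing else, as carbon monoxide, `[C-:1]#[O+:9]`, and C1-O9 rises to a triple bond. What becomes of the remaining atoms? The ring is gone, and they make up the open chain `CCO/[C:3](=[N:10]\C)[C:6](=[C:8]=[O:4])C(=O)OC`. N10-C3 rises to a double bond, C6-C3 drops to a single bond, and C8-C6 rises to a double bond. C8 now bears O4 and C6 and nothing else, as the central carbon of a ketene unit, while C6 keeps its ester group. C3 keeps its ethoxy group, and N10 keeps its methyl group.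

Gas phase, electronic energies, barriers from the reactant at its lowest located minimum; the geometries come from B3LYP-D3(BJ)/def2-SVP. 46.7 kcal/mol at B3LYP-D3(BJ)/def2-SVP, 43.6 kcal/mol at ωB97M-V/def2-TZVP: this step's barrier moves by -3.1 kcal/mol between the two. Eight of ten of the 125 steps of its class computed alike show a move between -3.6 kcal/mol and -1.7 kcal/mol, with a median of -2.7 kcal/mol: this step lies inside that span. What to allow for on a next step of this class computed alike: 1.0 kcal/mol around the barrier at B3LYP-D3(BJ)/def2-SVP with the class's median added, as in eight of ten or more of these steps. On this step itself 46.7 kcal/mol with the median added gives 44.0 kcal/mol, 0.4 kcal/mol from the 43.6 kcal/mol at ωB97M-V/def2-TZVP: within that allowance; without the median added the miss is 3.1 kcal/mol; this step is one of the 125 steps counted.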